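`CC(=O)N(C)[C:1](=[CH2:7])[CH-:2][N+:3](C)=[CH2:5]>>CC(=O)N(C)[C:1]1=[CH:2][N:3](C)[CH2:5][CH2:7]1`

`CC(C)(C)O[C:1](=[CH2:7])[CH-:2][N+:3](C)=[CH2:5]>>CC(C)(C)O[C:1]1=[CH:2][N:3](C)[CH2:5][CH2:7]1`

The two reactions shown share their class: either one, taken from left to right as drawn, is a 1,5-electrocyclisation of a C-vinyl azomethine ylide.

Both reactions have the same chain of five atoms, C7, C1, C2, N3 and C5, with a methyl group on N3. In the acetyl(methyl)amino member and in the tert-butoxy member, the left-hand side is an open chain with a methylene end at C7 and another at C5. C1-C7 and N3-C5 are drawn as double bonds, C2 carries a formal negative charge and N3 a formal positive one. Each right-hand side is a five-membered ring. One new bond closes it: C5-C7 forms between the two methylene ends. The two double bonds of the left-hand side are gone: C1-C7 drops to a single bond, and N3-C5 drops to a single bond. C2-C1 rises to a double bond, and the formal charges on C2 and N3 are gone. The one group that is changed sits directly on C1, an atom whose bonds change, on both sides. In the acetyl(methyl)amino member, C1 carries a nitrogen with a methyl group and an acetyl group; in the tert-butoxy member, C1 carries an oxygen with a tert-butyl group. On the right-hand side, C1 is a ring atom and one end of the C2-C1 double bond, with the group attached to it.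

For both members the reaction energy is taken between the reactant and the product, each at its lowest located minimum, right-hand side less left-hand side; lower means further towards the negative; at 1.0 kcal/mol or less apart, two reaction energies are too close to call; the structures of reactants and products were optimised once, in the gas phase, and both media use them; neither the kind of energy nor the level changes: each number is an electronic reaction energy at B3LYP-D3(BJ)/def2-SVP.

The acetyl(methyl)amino member has a reaction energy of -37.5 kcal/mol in the gas phase, the tert-butoxy member one of -35.6 kcal/mol; the acetyl(methyl)amino member's reaction energy is the lower of the two, by 1.9 kcal/mol.

For the reaction energy in a conductor-like polarizable continuum model of toluene the calculation returns -36.5 kcal/mol for the acetyl(methyl)amino member and -34.6 kcal/mol for the tert-butoxy member; the acetyl(methyl)amino member's reaction energy is the lower of the two, by 1.9 kcal/mol.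

The tert-butoxy member's reaction energy less the acetyl(methyl)amino member's equals the energy of an exchange on paper, in which the tert-butoxy member's reaction runs forwards and the acetyl(methyl)amino member's backwards.

As the medium changes, the acetyl(methyl)amino member's reaction energy shifts by +1.0 kcal/mol, the tert-butoxy member's by +1.0 kcal/mol; the difference is +1.9 kcal/mol both times: unchanged to the tenth.

For this class the count runs over 122 pairs, which draw on 78 reactions: a pair's difference changes by a median of 0.4 kcal/mol, against 0.9 kcal/mol for a reaction energy alone, both as sizes; in eight pairs out of ten the change is 0.7 kcal/mol or less; a lower member is named in the gas phase in 107 pairs; in the conductor-like model of toluene that member stays lower in 100, gives way in none, and the call is too close in 7; this pair was itself counted.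

In the case of one more pair from this class, estimate the difference in the conductor-like model of toluene by the one in the gas phase; eight times out of ten the two lie within 0.7 kcal/mol; in 100 of the 107 ranked pairs the lower member stays the same; one reaction energy alone shifts by 0.9 kcal/mol in the median, at least double the 0.4 kcal/mol of a difference; the counts compare one setting with the other and give no verdict on the continuum model.

The rule holds exactly here: the difference is the same to the tenth at both settings; in the gas phase as in the conductor-like model of toluene, the lower reaction energy belongs to the acetyl(methyl)amino member.

How often such an estimate holds was counted on some computed cases of the class; for further cases it may hold less often.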